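In the reactant `C[C:1]([CH:3]=O)([CH:6]=[C:5]=[NH:8])[NH2:4]`, the carbon C1 carries four different groups: a methyl group, the amino nitrogen N4, the formyl carbon C3 and the carbon C6. From C6 a cumulated chain runs through C5 to the terminal nitrogen N8, which bears one hydrogen. The formyl group therefore sits two carbons away from C5. In the product `[H]/[N:8]=[C:5]([CH:3]=O)\[CH:6]=[C:1](\C)[NH2:4]`, the formyl carbon C3 is found on C5, while C1 keeps its methyl group and N4.

Read from the drawings, the step is the migration of a formyl group along the carbon chain. The bond C1-C3 breaks, and C5-C3 forms. C1-C6 rises to a double bond and C5-C6 drops to a single bond, which leaves a chain of alternating double and single bonds from C1 through C6 and C5 to N8. At the saddle point, four of the six labelled atoms form a ring, and a bond that changes only in its computed order lies outside that ring.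

Two questions are open once the structures have been read. How high is the barrier for moving a formyl carbon from C1 to C5? And how does that number differ among the levels applied to the same stationary points? On the convention of the energies, what follows is electronic energy at B3LYP-D3(BJ)/def2-SVP in the gas phase wherever nothing else is named, with each barrier counted from the minimum at the reactant end of the path.

For the migration the optimisation yields a barrier in electronic energy above the minimum at the reactant end of the path at B3LYP-D3(BJ)/def2-SVP in the gas phase that comes to 58.0 kcal/mol. The accompanying change between the end points is a reaction energy of -24.0 kcal/mol in electronic energy between the minima at the two ends of the path at B3LYP-D3(BJ)/def2-SVP in the gas phase.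

The remaining levels are single points, taken here one after another. Omitting the dispersion term comes next: set against B3LYP-D3(BJ)/def2-SVP, B3LYP/def2-SVP//B3LYP-D3(BJ)/def2-SVP moves the barrier, counted from the minimum at the reactant end of the path, by 0.1 kcal/mol, which counts as about the same, both in electronic energy in the gas phase. The value itself is a barrier in electronic energy above the minimum at the reactant end of the path at B3LYP/def2-SVP//B3LYP-D3(BJ)/def2-SVP in the gas phase that comes to 57.9 kcal/mol, and beside it stands a reaction energy of -24.6 kcal/mol in electronic energy between the minima at the two ends of the path at B3LYP/def2-SVP//B3LYP-D3(BJ)/def2-SVP in the gas phase.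

The third level changes both the functional and the basis set, and the calculation returns a barrier in electronic energy above the minimum at the reactant end of the path at M06-2X/def2-TZVP//B3LYP-D3(BJ)/def2-SVP in the gas phase that comes to 61.8 kcal/mol. As for the shift, set against B3LYP-D3(BJ)/def2-SVP, M06-2X/def2-TZVP//B3LYP-D3(BJ)/def2-SVP raises the barrier, counted from the minimum at the reactant end of the path, by 3.8 kcal/mol, both in electronic energy in the gas phase. Between the two minima this treatment has a reaction energy of -17.0 kcal/mol in electronic energy between the minima at the two ends of the path at M06-2X/def2-TZVP//B3LYP-D3(BJ)/def2-SVP in the gas phase.

The fourth level keeps that basis set, and the step now has a barrier in electronic energy above the minimum at the reactant end of the path at ωB97M-V/def2-TZVP//B3LYP-D3(BJ)/def2-SVP in the gas phase that comes to 63.7 kcal/mol. Its companion value is a reaction energy of -17.5 kcal/mol in electronic energy between the minima at the two ends of the path at ωB97M-V/def2-TZVP//B3LYP-D3(BJ)/def2-SVP in the gas phase. For the barrier, set against B3LYP-D3(BJ)/def2-SVP, ωB97M-V/def2-TZVP//B3LYP-D3(BJ)/def2-SVP raises the barrier, counted from the minimum at the reactant end of the path, by 5.7 kcal/mol, both in electronic energy in the gas phase.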